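`O=[C:4]=[CH:7]Cl.CCC(C)=[C:1]=[O:3]`

Which bonds among C1, O3, C4 and C7 are made and which lose order can be read off the reaction as drawn: `O=[C:4]=[CH:7]Cl.CCC(C)=[C:1]=[O:3]>>CC/C(C)=[C:1]1/[C@H:7](Cl)[C:4](=O)[O:3]1`. As drawn, from left to right, this step is a [2+2] cycloaddition of two ketenes to a 4-alkylidene beta-lactone (the diketene type). The left-hand molecule, `O=[C:4]=[CH:7]Cl`, is chloroketene. Its central carbon C4 is double-bonded to an oxygen and to C7, and C7 bears one hydrogen and the chlorine. The right-hand molecule, `CCC(C)=[C:1]=[O:3]`, is ethylmethylketene. Its central carbon C1 is double-bonded to O3 and to an outer carbon that bears a methyl group and an ethyl group. Neither C1 nor C4 carries a hydrogen or any other substituent beyond its two double bonds. Two bonds form between the molecules. C7-C1 forms, joining the chlorine-bearing carbon of chloroketene to the central carbon of ethylmethylketene. C4-O3 forms, joining the central carbon of chloroketene to the oxygen of ethylmethylketene. Within chloroketene, C7-C4 drops to a single bond; within ethylmethylketene, C1-O3 drops to a single bond. Both of these atom pairs stay bonded, and no bond breaks as drawn. The product, `CC/C(C)=[C:1]1\[O:3][C:4](=O)[C@H:7]1Cl`, has a new four-membered ring of C1, C7, C4 and O3. In it, C4 bears the carbonyl oxygen outside the ring, and C1 bears the exocyclic double bond to the carbon with the methyl and ethyl groups. C7 bears four different groups and is drawn as a defined stereocentre, and the exocyclic double bond is drawn with a defined geometry. On geometries from B3LYP-D3(BJ)/def2-SVP throughout: electronic energies in the gas phase, with barriers from the separated molecules. The barrier of this step: 22.2 kcal/mol at B3LYP/def2-SVP; 16.6 kcal/mol at B3LYP-D3(BJ)/def2-SVP; the move, -5.6 kcal/mol. Eight of ten of the 266 steps of its class computed alike show a move between -7.6 kcal/mol and -4.8 kcal/mol, with a median of -6.1 kcal/mol: this step lies inside that span. What to allow for on a next step of this class computed alike: 1.5 kcal/mol around the barrier at B3LYP/def2-SVP with the class's median added, as in eight of ten or more of these steps. This step's own sum, 16.1 kcal/mol, misses its barrier at B3LYP-D3(BJ)/def2-SVP by 0.5 kcal/mol: within the allowance.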